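A: The forecaster knew the structures, the bonds that change, the level and the medium, and it knew no number of the calculation. The reaction as drawn is `CC[N:3]1[CH2:2][CH2:8][C:7]1=O>>CC[N:3]=[C:7]=O.[CH2:2]=[CH2:8]`. As drawn, from left to right, this step is a [2+2] cycloreversion of a beta-lactam to an alkene and an isocyanate.

B: What can anyone read off the drawing?

A: The drawn lactam ring has four atoms. N3 bears the ethyl group, and C7 bears the carbonyl oxygen. C7 is bonded to N3 and to C8, while C2 links C8 back to N3. C2-N3 and C8-C7 break, so the ring comes apart into two molecules. C8-C2 rises to a double bond in ethene, and N3-C7 rises to a double bond in the isocyanate.

B: What would someone with that drawing say about the cost?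

A: The forecaster reasoned that the ring would get no help from a nucleophile or a catalyst. It thought that a synchronous path would be penalised on symmetry grounds. It expected a partly zwitterionic crossing to soften that penalty.

B: And the two ring bonds at the saddle point?

A: The forecaster pictured C2-N3 strongly stretched as nitrogen built its double bond to C7. It expected C8-C7 to be clearly loosened, since the ethene fragment would have to start flattening.

B: What look would that give the transition state as a whole?

A: The forecaster reasoned that both bonds would be strongly extended and that the isocyanate geometry would be largely developed. It concluded that the transition state would be central. It guessed one figure for the barrier, and it guessed one length for each breaking bond.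

B: Now the calculation. What are the terms for the bonds?

A: By bond order is meant the Wiberg bond order in the IAO basis, by charge the IAO charge, at B3LYP-D3(BJ)/def2-SVP.

B: And what kind of point has been located?

A: The path has a single stage. The saddle point carries a single imaginary frequency of 694i cm-1.

B: What moves in that mode?

A: C8-C7 makes up 83% of the stretching of the two breaking bonds in the imaginary mode, and C2-N3 makes up 17% of the stretching of the two breaking bonds in the imaginary mode.

B: Take the lengths next. How does C8-C7 look along the path?

A: The optimised ring has C8-C7 measuring 1.54 Å at the reactant end of the path, and the saddle point has C8-C7 measuring 1.94 Å at the transition state. The forecast of 2.02 Å for C8-C7 came out 0.08 Å too long, which counts as a hit.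

B: And the bond from C2 to nitrogen?

A: Here the calculation has C2-N3 measuring 1.46 Å at the reactant end of the path, and then C2-N3 measuring 2.22 Å at the transition state. The forecast of 2.15 Å for C2-N3 came out 0.07 Å too short, which counts as a hit.

B: How high is the climb from the ring? What is the reference for the energies?

A: Energies are given in electronic energy at ωB97M-V/def2-TZVP//B3LYP-D3(BJ)/def2-SVP in the gas phase, unless something else is named, and a barrier is counted from the minimum at the reactant end of the path.

B: And the heights themselves?

A: On the geometries optimised at B3LYP-D3(BJ)/def2-SVP, the saddle point's and those of the minima on both sides, the barrier in electronic energy above the minimum at the reactant end of the path in the gas phase comes to 58.6 kcal/mol at B3LYP-D3(BJ)/def2-SVP, 53.5 kcal/mol at B3LYP-D3(BJ)/def2-TZVP, 60.7 kcal/mol at M06-2X/6-311+G(d,p), 60.7 kcal/mol at M06-2X/def2-TZVP and 60.5 kcal/mol at ωB97M-V/def2-TZVP. The blind forecast of 58.0 kcal/mol for the barrier in electronic energy above the minimum at the reactant end of the path at ωB97M-V/def2-TZVP//B3LYP-D3(BJ)/def2-SVP in the gas phase came out 2.5 kcal/mol too low.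

B: What separates the two ends of the path?

A: The computed figure is a 15.4 kcal/mol reaction energy in electronic energy between the minima at the two ends of the path at ωB97M-V/def2-TZVP//B3LYP-D3(BJ)/def2-SVP in the gas phase.

B: What happens to the charges on the nitrogen and the carbonyl carbon?

A: The ring starts with N3 with a charge of -0.19 e at the reactant end of the path, and the saddle point has N3 with a charge of -0.42 e at the transition state. The carbonyl carbon goes from C7 with a charge of 0.42 e at the reactant end of the path to C7 with a charge of 0.47 e at the transition state.

B: How far have the four bonds come at the saddle point?

A: The two breaking bonds show a C8-C7 bond order of 0.42 and a C2-N3 bond order of 0.24. The other two ring bonds stand at a C8-C2 bond order of 1.43 and an N3-C7 bond order of 1.57.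

B: And counted as progress?

A: C8-C7 has made 55% of its change in bond order, and C2-N3 has made 76% of its change in bond order. On average the two breaking bonds stand at 66% of their change in bond order. The blind forecast that the transition state would be central does not hold: this is a late transition state.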